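`C[C:5](C)=[S+:8][O-:1].COC(C[C:9]#[CH:4])OC`

The ring where the bonds change is made of C5, S8, O1, C9 and C4, five atoms at the saddle point, in the step `C[C:5](C)=[S+:8][O-:1].COC(C[C:9]#[CH:4])OC>>COC(C[C:9]1=[CH:4][C:5](C)(C)[S:8][O:1]1)OC`. On the left, `C[C:5](C)=[S+:8][O-:1]` has a carbon, C5, that carries two methyl groups and is double-bonded to a positively charged S8, and S8 holds a negatively charged O1. Its partner `[CH:4]#[C:9]CC(OC)OC` has a terminal triple bond, C4-C9: C4 bears the hydrogen, and C9 bears the methylene group, which is joined to the carbon with two methoxy groups. Reading across to `COC(C[C:9]1=[CH:4][C:5](C)(C)[S:8][O:1]1)OC`, two bonds form: C5-C4 and O1-C9. C5-S8 drops to a single bond, and C4-C9 is drawn double on the right. The new ring as drawn has five members, O1, S8, C5, C4 and C9, and the two methyl groups stay on C5.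

The step drawn here, read from left to right, is a 1,3-dipolar cycloaddition of a sulfine (a thiocarbonyl oxide) to an alkyne.

The saddle point and the minima on both sides were optimised at B3LYP-D3(BJ)/def2-SVP, and each other level in these notes is a single point on those geometries. What does going to each of those levels do to the barrier of this step? How high is the barrier at each level? And what is the reaction energy at each? Unless something else is named, an energy here is an electronic energy at B3LYP-D3(BJ)/def2-SVP in the gas phase, and a barrier is counted from the separated molecules.

Shifts come before barriers in these notes, each counted from the geometry's own level. Taking the first single-point level, going from B3LYP-D3(BJ)/def2-SVP to M06-2X/6-311+G(d,p)//B3LYP-D3(BJ)/def2-SVP, in electronic energy in the gas phase, raises the barrier, counted from the separated molecules, by 5.3 kcal/mol. Next in line, going from B3LYP-D3(BJ)/def2-SVP to PBE0-D3(BJ)/def2-TZVP//B3LYP-D3(BJ)/def2-SVP, in electronic energy in the gas phase, raises the barrier, counted from the separated molecules, by 7.7 kcal/mol. With the third, going from B3LYP-D3(BJ)/def2-SVP to ωB97X-D/def2-SVP//B3LYP-D3(BJ)/def2-SVP, in electronic energy in the gas phase, raises the barrier, counted from the separated molecules, by 5.1 kcal/mol. Last, the same functional on the other basis set: going from B3LYP-D3(BJ)/def2-SVP to ωB97X-D/def2-TZVP//B3LYP-D3(BJ)/def2-SVP, in electronic energy in the gas phase, raises the barrier, counted from the separated molecules, by 13.7 kcal/mol.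

Now the barriers themselves, in the same order of levels, with the geometry's own level in front. On the geometries optimised at B3LYP-D3(BJ)/def2-SVP, the saddle point's and those of the minima on both sides, the barrier in electronic energy above the separated molecules in the gas phase comes to 10.9 kcal/mol at B3LYP-D3(BJ)/def2-SVP, 16.2 kcal/mol at M06-2X/6-311+G(d,p), 18.7 kcal/mol at PBE0-D3(BJ)/def2-TZVP, 16.0 kcal/mol at ωB97X-D/def2-SVP and 24.6 kcal/mol at ωB97X-D/def2-TZVP.

The last question is the reaction energy, with the levels in that order again. For this step the calculation gives a reaction energy in electronic energy between the separate, relaxed molecules of the two sides at B3LYP-D3(BJ)/def2-SVP in the gas phase that comes to -61.2 kcal/mol. Next stands a reaction energy in electronic energy between the separate, relaxed molecules of the two sides at M06-2X/6-311+G(d,p)//B3LYP-D3(BJ)/def2-SVP in the gas phase that comes to -58.9 kcal/mol. Then comes a reaction energy in electronic energy between the separate, relaxed molecules of the two sides at PBE0-D3(BJ)/def2-TZVP//B3LYP-D3(BJ)/def2-SVP in the gas phase that comes to -50.9 kcal/mol. The third single point brings a reaction energy in electronic energy between the separate, relaxed molecules of the two sides at ωB97X-D/def2-SVP//B3LYP-D3(BJ)/def2-SVP in the gas phase that comes to -65.7 kcal/mol. The final one gives a reaction energy in electronic energy between the separate, relaxed molecules of the two sides at ωB97X-D/def2-TZVP//B3LYP-D3(BJ)/def2-SVP in the gas phase that comes to -47.5 kcal/mol.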